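The question is how high the barrier is for the step in which `[CH2:3]=[CH:1]C` and `C[NH:5][N:6]=[C:8]=N` give `[H]/N=C(\N=N\C)C(C)C`, and how far that number differs from level to level.

At the saddle point the bonds change in a ring of six atoms: C1, C3, H5, N5, N6 and C8. Around this ring, C3-H5 and C1-C8 form, while N5-H5 breaks. C1-C3 drops to a single bond, C8-N6 drops to a single bond, and N6-N5 rises to a double bond. H5 thus passes from N5 to C3, and the carbon skeleton of `[CH2:3]=[CH:1]C` ends up attached to C8 through C1.

The saddle point and the minima on both sides were optimised at B3LYP-D3(BJ)/def2-SVP in the gas phase, and each further level below is a single point on those geometries. How high does the saddle point stand above the two separated molecules? What follows is electronic energy at B3LYP-D3(BJ)/def2-SVP in the gas phase wherever nothing else is named, with each barrier counted from the separated molecules. For this step the calculation finds a barrier in electronic energy above the separated molecules at B3LYP-D3(BJ)/def2-SVP in the gas phase that comes to 21.2 kcal/mol.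

What does the barrier come to once the dispersion term is left out of the energy? On those geometries the answer is a barrier in electronic energy above the separated molecules at B3LYP/def2-SVP//B3LYP-D3(BJ)/def2-SVP in the gas phase that comes to 27.8 kcal/mol. What is the effect of that term on this saddle point? At B3LYP-D3(BJ)/def2-SVP, in electronic energy, the D3(BJ) dispersion term lowers the barrier, counted from the separated molecules, by 6.6 kcal/mol.

One further level remains. How high is the barrier there? On the same geometries the calculation arrives at a barrier in electronic energy above the separated molecules at M06-2X/def2-TZVP//B3LYP-D3(BJ)/def2-SVP in the gas phase that comes to 29.9 kcal/mol. And what is the shift against the level of the geometry? Going from B3LYP-D3(BJ)/def2-SVP to M06-2X/def2-TZVP//B3LYP-D3(BJ)/def2-SVP, in electronic energy in the gas phase, raises the barrier, counted from the separated molecules, by 8.7 kcal/mol.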